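`C[C:4]#[N+][CH-:8][C:3](C(=O)C(F)(F)F)=[C:2](C)[CH3:1]`

Study notes, one hydrogen shift seen through several levels. Start with the atoms that react and their neighbours. C4 carries a methyl group and a triple bond to the positively charged nitrogen. That nitrogen is joined to C8, the carbon with the formal negative charge. C8 is bonded to C3, and C3 bears a carbonyl group with a trifluoromethyl group on it, plus a double bond to C2. C2 holds two methyl groups. One of them is C1, and H1 sits on C1.

The reaction as drawn: `C[C:4]#[N+][CH-:8][C:3](C(=O)C(F)(F)F)=[C:2](C)[CH3:1]>>C/[CH:4]=N/[CH:8]=[C:3](/C(=O)C(F)(F)F)[C:2](C)=[CH2:1]`.

The step drawn here, read from left to right, is a [1,6] shift of hydrogen from a methyl group, cis to the dipole on the far carbon of the vinyl group, to the nitrile carbon of a C-vinyl nitrile ylide, giving a 2-azatriene.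

Counting along the chain C1, C2, C3, C8, nitrogen, C4 gives six atoms. H1-C4 forms and H1-C1 breaks. In the drawn product, C1-C2 rises to a double bond, C2-C3 drops to a single bond, C3-C8 rises to a double bond and the triple bond between C4 and the nitrogen drops to a double bond. The carbonyl group on C3 looks the same on both sides.

The saddle point and the minima on both sides were optimised at B3LYP-D3(BJ)/def2-SVP. Every other level here is a single point on those structures. Open questions: how high is the barrier for carrying H1 across to C4, how much does that number differ from level to level, and what does the reaction energy come to at each?

The setting, unless another is named: electronic energy, B3LYP-D3(BJ)/def2-SVP, the gas phase, with a barrier measured from the reactant at its lowest located minimum.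

The geometry's own level yields a 7.7 kcal/mol barrier in electronic energy above the reactant at its lowest located minimum at B3LYP-D3(BJ)/def2-SVP in the gas phase. For the whole step, the calculation gives a -22.8 kcal/mol reaction energy in electronic energy between the reactant and the product, each at its lowest located minimum at B3LYP-D3(BJ)/def2-SVP in the gas phase.

Now the single points, one functional after another. The first of them returns an 8.9 kcal/mol barrier in electronic energy above the reactant at its lowest located minimum at B3LYP/6-31G(d)//B3LYP-D3(BJ)/def2-SVP in the gas phase. Its reaction energy comes to a -23.8 kcal/mol reaction energy in electronic energy between the reactant and the product, each at its lowest located minimum at B3LYP/6-31G(d)//B3LYP-D3(BJ)/def2-SVP in the gas phase. In electronic energy in the gas phase, the change from B3LYP-D3(BJ)/def2-SVP to B3LYP/6-31G(d)//B3LYP-D3(BJ)/def2-SVP raises the barrier, counted from the reactant at its lowest located minimum, by 1.2 kcal/mol.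

Moving to another basis set, the next single point returns an 8.7 kcal/mol barrier in electronic energy above the reactant at its lowest located minimum at B3LYP/def2-SVP//B3LYP-D3(BJ)/def2-SVP in the gas phase. Beside it stands a -22.4 kcal/mol reaction energy in electronic energy between the reactant and the product, each at its lowest located minimum at B3LYP/def2-SVP//B3LYP-D3(BJ)/def2-SVP in the gas phase.

A different functional comes next and yields a 6.1 kcal/mol barrier in electronic energy above the reactant at its lowest located minimum at PBE0-D3(BJ)/def2-SVP//B3LYP-D3(BJ)/def2-SVP in the gas phase. For the whole step there is a -22.7 kcal/mol reaction energy in electronic energy between the reactant and the product, each at its lowest located minimum at PBE0-D3(BJ)/def2-SVP//B3LYP-D3(BJ)/def2-SVP in the gas phase. In electronic energy in the gas phase, the change from B3LYP-D3(BJ)/def2-SVP to PBE0-D3(BJ)/def2-SVP//B3LYP-D3(BJ)/def2-SVP lowers the barrier, counted from the reactant at its lowest located minimum, by 1.6 kcal/mol.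

One basis set on, the following single point yields a 6.7 kcal/mol barrier in electronic energy above the reactant at its lowest located minimum at PBE0-D3(BJ)/def2-TZVP//B3LYP-D3(BJ)/def2-SVP in the gas phase. Its reaction energy comes to a -25.0 kcal/mol reaction energy in electronic energy between the reactant and the product, each at its lowest located minimum at PBE0-D3(BJ)/def2-TZVP//B3LYP-D3(BJ)/def2-SVP in the gas phase. In electronic energy in the gas phase, the change from B3LYP-D3(BJ)/def2-SVP to PBE0-D3(BJ)/def2-TZVP//B3LYP-D3(BJ)/def2-SVP moves the barrier, counted from the reactant at its lowest located minimum, by 1.0 kcal/mol: the two values count as about the same.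

The final single point returns a 9.8 kcal/mol barrier in electronic energy above the reactant at its lowest located minimum at ωB97X-D/6-311+G(d,p)//B3LYP-D3(BJ)/def2-SVP in the gas phase. The step as a whole stands at a -27.5 kcal/mol reaction energy in electronic energy between the reactant and the product, each at its lowest located minimum at ωB97X-D/6-311+G(d,p)//B3LYP-D3(BJ)/def2-SVP in the gas phase. In electronic energy in the gas phase, the change from B3LYP-D3(BJ)/def2-SVP to ωB97X-D/6-311+G(d,p)//B3LYP-D3(BJ)/def2-SVP raises the barrier, counted from the reactant at its lowest located minimum, by 2.1 kcal/mol.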